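Take the bonds that have to be made and broken in `C[NH:2][CH2:8][CH:1]=O>>C[N:2]=[CH2:8].O=[CH2:1]`: C1-H2 forms, while N2-H2 and C8-C1 break. By its class are meant the steps of two public data sets, computed anew, that share its pattern of bonds formed, broken and changed in order between the same elements. What are you looking at on the left? One molecule, an aldehyde with a secondary amino group on the carbon next to the carbonyl carbon. Walk along its chain with me. N2 is the amine nitrogen, and it bears a methyl group, the hydrogen H2 and the methylene carbon C8. C8 carries two hydrogens and links N2 to C1. C1 is the aldehyde carbon, with a hydrogen of its own and a double bond to oxygen. Which atoms do the reacting? Four of them: N2, C8, C1 and H2. The methyl group on N2, the two hydrogens on C8, and the oxygen and the aldehyde hydrogen on C1 stay out of the list of bonds that change. Where does H2 go? It changes partner, from N2 to C1. At the saddle point the reacting atoms form a ring of four atoms. And what happens to the chain? It is cut between C8 and C1, and one molecule becomes two. What is new on the right? C8-N2 rises to a double bond, and the fragment `[CH2:8]=[N:2]C` is an imine. C1 now bears the former H2 as its second hydrogen, and the fragment `C=O` is formaldehyde. The geometries come from B3LYP-D3(BJ)/def2-SVP; the barriers, electronic energies in the gas phase, count from the minimum at the reactant end of the path. At M06-2X/def2-TZVP this step's barrier is 84.6 kcal/mol, at ωB97M-V/def2-TZVP 84.0 kcal/mol: a move by -0.6 kcal/mol. Among the 175 steps of its class computed alike the median move is -0.5 kcal/mol; between -2.0 kcal/mol and +0.7 kcal/mol lie eight of ten: this step lies inside that span. A small median move, -0.5 kcal/mol: what counts on a next step of this class computed alike is the allowance, 1.5 kcal/mol around the barrier at M06-2X/def2-TZVP with the median added: it held in eight of ten or more of these steps. On this step itself 84.6 kcal/mol with the median added gives 84.1 kcal/mol, 0.1 kcal/mol from the 84.0 kcal/mol at ωB97M-V/def2-TZVP: within that allowance; with nothing added the two barriers lie 0.6 kcal/mol apart; this step is one of the 175 steps counted.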